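`O=[C:3]1[CH2:5][C:2](Cl)=[CH:7][C@H:4](c2ccccc2)[O:1]1`

Two bonds have to break, C5-C3 and C4-O1, and no pair of atoms that starts out unbonded gets joined. C5-C2 rises to a double bond, C7-C4 rises to a double bond, O1-C3 rises to a double bond, and C2-C7 drops to a single bond. The whole step as drawn, for when I come back to this: `O=[C:3]1[CH2:5][C:2](Cl)=[CH:7][C@H:4](c2ccccc2)[O:1]1>>O=[C:3]=[O:1].Cl[C:2](=[CH2:5])/[CH:7]=[CH:4]/c1ccccc1`.

The reactant is `O=[C:3]1[CH2:5][C:2](Cl)=[CH:7][C@H:4](c2ccccc2)[O:1]1`, a cyclic ester with one six-membered ring of five carbons and one oxygen. Walking round the ring: C3 is the carbonyl carbon, carrying its oxygen outside the ring and joined to the ring oxygen O1 and to C5. C5 is a methylene carbon with two hydrogens and no other group. Next comes C2, which carries the chlorine. Then C7, with one hydrogen. Then C4, the one stereocentre, with one hydrogen and the phenyl group, and bonded to O1, which closes the ring.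

So the two substituents worth noting are the chlorine and the phenyl group. The phenyl group is attached directly to C4, one end of a breaking bond. The chlorine is on C2, whose two ring neighbours are C5 and C7.

Two molecules come out, and the ring is gone. One is carbon dioxide, `O=[C:3]=[O:1]`, made of C3, O1 and the carbonyl oxygen. The other is the open-chain diene `Cl[C:2](=[CH2:5])/[CH:7]=[CH:4]/c1ccccc1`, with the carbon chain running C5, C2, C7, C4. In it, C5 is a terminal methylene end, and the chlorine is still on C2. C7 keeps its one hydrogen. C4 keeps its hydrogen and the phenyl group, is no longer a stereocentre, and is part of a double bond drawn in the (E) form.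

This reaction's class has a card, which rests on 53 reactions of our own computing; each is, as drawn, a retro-hetero-Diels-Alder loss of carbon dioxide from a 3,6-dihydro-2-pyranone to a diene, and has a path that joins its two ends; all of them are computed here along the path that forms the new stereogenic double bond in the (E) form, and start from a 3,6-dihydro-2-pyranone with groups at position 6 and on the double bond. Energies are electronic energies at ωB97M-V/def2-TZVP//B3LYP-D3(BJ)/def2-SVP in the gas phase; a barrier counts from the minimum at the reactant end of the path. The card's median barrier is 40.6 kcal/mol, and eight of ten of its barriers lie between 36.3 kcal/mol and 50.2 kcal/mol. The card's test on itself: each member is left out in turn and given the median of the others; the mean absolute error is 4.9 kcal/mol, and 21% of the estimates lie within two kcal/mol. Made without this reaction, the estimate is 40.7 kcal/mol. Its calculated barrier is 36.9 kcal/mol. Among the card's barriers this one lies inside the span that holds eight of ten. The estimate missed by 3.8 kcal/mol, too high; that is smaller than the card's mean error of 4.9 kcal/mol. At the saddle point, for C5-C3 the card's middle eight tenths run from 1.69 Å to 1.81 Å, the card's estimate is 1.74 Å, the calculated length 1.71 Å; for C4-O1 the card's middle eight tenths run from 2.20 Å to 2.26 Å, the card's estimate is 2.23 Å, the calculated length 2.24 Å. As judged by how far its bonds have changed, the saddle point is central.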